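In `COc1cccc(/[C:1]([CH:6]=[CH2:2])=[CH:8]/[CH:3]=[C:7]=O)c1>>COc1cccc([C:1]2=[CH:6][CH2:2][C:7](=O)[CH:3]=[CH:8]2)c1`, one bond has to be made, C7-C2, and none has to be broken. The step drawn here, read from left to right, is a six-electron ring closure of a dienylketene to a cyclohexa-2,4-dienone. C7 is the ketene carbon, still bearing its oxygen, and C2 is the methylene end of the vinyl group on C1. The chain C2, C6, C1, C8, C3, C7 closes through these two ends. The product `COc1cccc([C:1]2=[CH:6][CH2:2][C:7](=O)[CH:3]=[CH:8]2)c1` holds a six-membered ring. The double bonds shift along the chain: C7-C3, C8-C1 and C6-C2 each drop to a single bond, and C3-C8 and C1-C6 each rise to a double bond. The only substituent, a methoxyphenyl group, stands on C1, inside the chain.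

How far has C7-C2 come at the transition state, and where do the five shifting bonds stand there? The optimised structure has C7-C2 at 2.20 Å at the transition state, and the closed ring has C7-C2 at 1.53 Å at the product end of the path. The bond orders are of Wiberg's kind, in the IAO basis and the charges are IAO charges, at B3LYP-D3(BJ)/def2-SVP. The new bond stands at a bond order of 0.28 for C7-C2 at the transition state, and C7-C2 has covered 27% of the way to its product bond order. The three drawn double bonds that become single show a bond order of 1.45 for C7-C3, a bond order of 1.49 for C8-C1 and a bond order of 1.61 for C6-C2. The two drawn single bonds that become double show a bond order of 1.30 for C3-C8 and a bond order of 1.22 for C1-C6. The transition state is early, and along the path the bonds change in one stage.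

How high is the climb to this point, and where does the step end? Barriers are counted from the minimum at the reactant end of the path; unless something else is named they are given in free energy (harmonic, 1 M), in the gas phase, at PBE0-D3(BJ)/def2-TZVP//B3LYP-D3(BJ)/def2-SVP. The calculation gives a 7.6 kcal/mol barrier in free energy (harmonic, 1 M) above the minimum at the reactant end of the path at PBE0-D3(BJ)/def2-TZVP//B3LYP-D3(BJ)/def2-SVP in the gas phase. For the complete ring closure, the result is a reaction energy in free energy (harmonic, 1 M) between the minima at the two ends of the path at PBE0-D3(BJ)/def2-TZVP//B3LYP-D3(BJ)/def2-SVP in the gas phase that comes to -27.8 kcal/mol.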